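How far has the breaking bond of this step come at the saddle point of its path, and where does that stand among the steps of its class?

At the reactant end of the path, before any bond has started to change, the molecule is `C[C:4]1(C)[C:5](=O)[CH:2]=[C:3]1Cl`, a ring of four carbon atoms. The ring runs from C4 to C5, on to C2, on to C3 and back to C4. C5 is the carbonyl carbon: it carries a doubly bonded oxygen and is joined to C4 and to C2 by single bonds. C2 carries one hydrogen and is joined to C3 by the one carbon-carbon double bond of the ring. C3 carries a chlorine atom and is joined to C4 by a single bond. C4 carries two methyl groups and no hydrogen.

The reaction as drawn is `C[C:4]1(C)[C:5](=O)[CH:2]=[C:3]1Cl>>C[C:4](C)=[C:3](Cl)[CH:2]=[C:5]=O`.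

The step drawn here, read from left to right, is an electrocyclic ring opening of a cyclobutenone to a vinylketene.

The labels on the two sides of the arrow give the account of the bonds. One bond breaks: C5-C4, the single bond between the carbonyl carbon and the carbon with the two methyl groups. The ring is open in the product, a chain of four carbon atoms running from C4 through C3 and C2 to C5. The bonds that remain change their order as drawn. C5-C2 rises to a double bond, and C5 ends up doubly bonded to C2 on one side and to its oxygen on the other: this is the ketene unit. C3-C4 rises to a double bond, and this is the alkene unit at the other end of the chain. C2-C3 drops to a single bond, the link between those two units.

The groups stay where they are drawn. The two methyl groups remain on C4, at one end of the breaking bond, and the oxygen remains on C5, at the other end. The chlorine atom remains on C3, which is bonded to C4. The hydrogen remains on C2, which is bonded to C5.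

At B3LYP-D3(BJ)/def2-SVP in the gas phase: electronic energies, counted from the minimum at the reactant end of the path; a bond's progress is the share made of its change in Wiberg bond order between the path's two ends.

25.5 kcal/mol is the barrier, -1.3 kcal/mol the reaction energy.

The saddle point in numbers: C5-C4 2.11 Å (bond order 0.39).

59%: so far the breaking bond has come at the saddle point; over 632 steps of the class, computed alike, the median is 59%, and the middle eight tenths run from 56% to 63%: this step lies inside that span.

Cut in two at their median reaction energy, -1.5 kcal/mol, these steps part so: the half with the lower reaction energies has its saddle points at a median of 58%, the other half at 60%: in this class the bonds have come less far at the saddle points of the steps with the lower reaction energies; this step is of the half with the higher reaction energies.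

Beside two other classes computed alike, from the most downhill on, each with its median reaction energy and the median of how far the bonds have come at its saddle points: 165 steps of the kind a Curtius rearrangement: -47.7 kcal/mol, 35%; 299 steps of the kind a 1,3-dipolar cycloaddition of a sulfine (a thiocarbonyl oxide) to an alkene: -30.6 kcal/mol, 37%; this step's own class, 632 steps: -1.5 kcal/mol, 59%.

In this step's class the bonds have come within 4 points of the class's median in eight of ten or more of the steps: so much to allow for on a next step of the class; less far the lower that next step's reaction energy. At the more reliable ωB97M-V/def2-TZVP the median reaction energy for the Curtius rearrangement would be about -56 kcal/mol in place of -47.7 kcal/mol. At ωB97M-V/def2-TZVP the median reaction energy for the 1,3-dipolar cycloaddition of a sulfine to an alkene would be about -27 kcal/mol in place of -30.6 kcal/mol.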